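`CC[C:1](C(=[OH+])/[CH:7]=[CH:9]/Cl)=[CH2:2]`

C2-C9 is the one bond that has to be made in `CC[C:1](C(=[OH+])/[CH:7]=[CH:9]/Cl)=[CH2:2]>>CC[C+:1]1C(O)=[CH:7][C@H:9](Cl)[CH2:2]1`, and no bond is drawn as breaking outright. As drawn, from left to right, this step is a Nazarov cyclisation. C2 is the methylene end of its double bond to C1, and C1 also carries the ethyl group. C9 is the outer end of the second carbon-carbon double bond, C7-C9, and it holds the chlorine. Between C1 and C7 stands the carbon bearing the protonated oxygen. The positive charge drawn on that oxygen stands on C1 in the product. C2-C1 drops to a single bond in the product, and C7-C9 drops to a single bond as well, as does the carbon-oxygen double bond, while the bond from the oxygen-bearing carbon to C7 rises to a double bond. The drawn product holds a five-membered ring.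

How close are C2 and C9 at the saddle point? How much of the new bond exists there, and how much double-bond character remains in C2-C1 and C7-C9? Does charge shift at either end of the new bond? How high is the climb, and where does the step end?

By bond order is meant the Wiberg bond order in the IAO basis, by charge the IAO charge, at B3LYP-D3(BJ)/def2-SVP. In the calculation, the new bond stands with C2-C9 at 2.11 Å at the transition state, and the closed ring has C2-C9 at 1.54 Å at the product end of the path. The optimised saddle point carries a C2-C9 bond order of 0.43 at the transition state, and C2-C9 has made 42% of its change in bond order. The two old double bonds appear there with a C2-C1 bond order of 1.42 and a C7-C9 bond order of 1.31. This is a central transition state, and the path runs in one stage.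

Now the charges at the two closing ends. The methylene end starts with a charge of -0.19 e on C2 at the reactant end of the path and moves to a charge of -0.22 e on C2 at the transition state. The chlorine-bearing end starts with a charge of -0.05 e on C9 at the reactant end of the path and moves to a charge of -0.07 e on C9 at the transition state.

Next comes the climb. For the energies, unless something else is named, an energy here is an electronic energy at ωB97M-V/def2-TZVP on geometries from B3LYP-D3(BJ)/def2-SVP in the gas phase, and a barrier is counted from the minimum at the reactant end of the path. In the calculation, with the saddle point and the minima on both sides kept as optimised at B3LYP-D3(BJ)/def2-SVP, the barrier in electronic energy above the minimum at the reactant end of the path in the gas phase comes to 15.3 kcal/mol at B3LYP-D3(BJ)/def2-SVP, 16.0 kcal/mol at B3LYP/6-31G(d), 15.1 kcal/mol at B3LYP-D3(BJ)/6-31G(d), 15.1 kcal/mol at M06-2X/6-311+G(d,p) and 15.2 kcal/mol at ωB97M-V/def2-TZVP.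

What happens with a surrounding medium? By the calculation, going from the gas phase to the SMD (solvation model based on density) continuum model of acetonitrile at B3LYP-D3(BJ)/def2-SVP, in electronic energy, lowers the barrier, counted from the reactant at its lowest located minimum, by 3.4 kcal/mol. The second medium tried gives a further case: computed, going from the gas phase to the SMD (solvation model based on density) continuum model of toluene at B3LYP-D3(BJ)/def2-SVP, in electronic energy, lowers the barrier, counted from the reactant at its lowest located minimum, by 2.0 kcal/mol.

The closed ring is where the step ends, and the calculation puts it at a reaction energy of -8.0 kcal/mol in electronic energy between the minima at the two ends of the path at ωB97M-V/def2-TZVP//B3LYP-D3(BJ)/def2-SVP in the gas phase.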